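Which bonds change in `C[C:6](C[C:3](O)=[O:9])([C:2]#N)[OH:4]>>C[C:6](C[C:3](O)([OH:9])[C:2]#N)=[O:4]`, and what barrier does the calculation give for this step?

This step is classed by the bonds that change in it: a carbon-carbon bond forms, a hydrogen-oxygen bond forms, a carbon-carbon bond breaks, a hydrogen-oxygen bond breaks, a carbon-oxygen single bond becomes a double bond and a carbon-oxygen double bond becomes a single bond; the other members are steps that start from one molecule, taken from two public data sets and computed anew, that share this pattern. Membership goes by the changing bonds and by which of them share an atom, not by what else the molecule bears; the largest member has 10 non-hydrogen atoms.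

The reactant is a hydroxy nitrile and a carboxylic acid in one molecule. C6 bears a methyl group, the hydroxyl oxygen O4 with its hydrogen H4, the cyano group through C2, and a methylene group. That methylene group joins C6 to C3, the carbon of the acid group, which bears a hydroxyl group and the doubly bonded oxygen O9. The cyano group passes from C6 to C3: C6-C2 breaks and C3-C2 forms. H4 passes from O4 to O9: O4-H4 breaks and O9-H4 forms. C6-O4 rises to a double bond and C3-O9 drops to a single bond. At the saddle point the reacting atoms C6, C2, C3, O9, H4 and O4 form a ring of six atoms. The product `C[C:6](=[O:4])C[C:3](O)([OH:9])[C:2]#N` is a ketone at C6, and C3 now bears two hydroxyl groups and the cyano group beside the methylene group.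

Gas phase, electronic energies, barriers from the minimum at the reactant end of the path; the geometries come from B3LYP-D3(BJ)/def2-SVP. Between M06-2X/def2-TZVP and ωB97M-V/def2-TZVP this step's barrier moves by -2.0 kcal/mol: from 57.3 kcal/mol to 55.3 kcal/mol. That move has a median of +0.4 kcal/mol in its class (178 steps computed alike) and runs from -0.5 kcal/mol to +2.2 kcal/mol in eight of ten: this step lies under the lower end of that span. In the median the class hardly moves, by +0.4 kcal/mol: what matters is the allowance; for a next step of this class computed alike, add the class's median to its barrier at M06-2X/def2-TZVP and allow 1.8 kcal/mol either way for the barrier at ωB97M-V/def2-TZVP: of the steps counted, eight of ten or more bear that out. Taken as it is, this step's barrier at M06-2X/def2-TZVP misses the one at ωB97M-V/def2-TZVP by 2.0 kcal/mol; with the median added it reads 57.7 kcal/mol and misses by 2.4 kcal/mol: outside the allowance; on this step the median added makes the miss larger, not smaller. This step belongs to the 178 steps counted.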